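A: Start from the reaction as drawn: `CC(=O)OC[C:1]1=[C:6](C(F)(F)F)[O:8][C:5](=[O:7])[C:4]1=[O:3]>>CC(=O)OC[C:1]([C:6](C(F)(F)F)=[O:8])=[C:4]=[O:3].[C-:5]#[O+:7]`. Two bonds have to break, O8-C5 and C5-C4, and none is drawn as forming.

B: What does that do to the five-membered ring?

A: The ring of C1, C6, O8, C5 and C4 opens, and C5 departs with O7 as carbon monoxide. O8-C6 rises to a double bond, C1-C6 drops to a single bond, C4-C1 rises to a double bond, and C5-O7 rises to a triple bond. C1 keeps its acetoxymethyl group, and C6 keeps its trifluoromethyl group. As drawn, from left to right, this step is a loss of carbon monoxide from a furan-2,3-dione to an alpha-oxoketene.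

B: Three things are open, then. How high is the saddle point, what does the step cost, and how far do these numbers differ from level to level?

A: The saddle point and the minima on both sides were optimised at B3LYP-D3(BJ)/def2-SVP, and the other levels are single points on those geometries. The level is B3LYP-D3(BJ)/def2-SVP in the gas phase and the energies are given in electronic energy, unless something else is named; a barrier is counted from the reactant at its lowest located minimum.

B: What is the height at the level of the optimisation?

A: The calculation gives a 26.8 kcal/mol barrier in electronic energy above the reactant at its lowest located minimum at B3LYP-D3(BJ)/def2-SVP in the gas phase.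

B: And what separates the two sides of the reaction?

A: Here the step has a reaction energy in electronic energy between the separate, relaxed molecules of the two sides at B3LYP-D3(BJ)/def2-SVP in the gas phase that comes to 15.2 kcal/mol.

B: Now another level, on the same geometries. What barrier comes out?

A: It yields a 26.6 kcal/mol barrier in electronic energy above the reactant at its lowest located minimum at M06-2X/def2-TZVP//B3LYP-D3(BJ)/def2-SVP in the gas phase. Set against B3LYP-D3(BJ)/def2-SVP, M06-2X/def2-TZVP//B3LYP-D3(BJ)/def2-SVP moves the barrier, counted from the reactant at its lowest located minimum, by 0.2 kcal/mol, which counts as about the same, both in electronic energy in the gas phase.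

B: And the reaction energy there?

A: For the same step, the calculation shows a reaction energy in electronic energy between the separate, relaxed molecules of the two sides at M06-2X/def2-TZVP//B3LYP-D3(BJ)/def2-SVP in the gas phase that comes to 7.1 kcal/mol.

B: Take the last level, on the same geometries. How high is the saddle point now?

A: On those geometries the calculation returns a 33.2 kcal/mol barrier in electronic energy above the reactant at its lowest located minimum at PBE0-D3(BJ)/def2-SVP//B3LYP-D3(BJ)/def2-SVP in the gas phase. Set against B3LYP-D3(BJ)/def2-SVP, PBE0-D3(BJ)/def2-SVP//B3LYP-D3(BJ)/def2-SVP raises the barrier, counted from the reactant at its lowest located minimum, by 6.4 kcal/mol, both in electronic energy in the gas phase.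

B: What does it give for the two sides?

A: The step carries a reaction energy in electronic energy between the separate, relaxed molecules of the two sides at PBE0-D3(BJ)/def2-SVP//B3LYP-D3(BJ)/def2-SVP in the gas phase that comes to 22.9 kcal/mol.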